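`C[N-:7][N+:6]#[C:4]C(F)(F)F.C=CC[CH:2]=[CH2:3]`

Bonds C4-C2 and N7-C3 have to be made in `C[N-:7][N+:6]#[C:4]C(F)(F)F.C=CC[CH:2]=[CH2:3]>>C=CC[C@@H:2]1[C:4](C(F)(F)F)=[N:6][N:7](C)[CH2:3]1`, and no pair of atoms joined on the left is parted on the right.

The step drawn here, read from left to right, is a 1,3-dipolar cycloaddition of a nitrile imine to an alkene.

What are the molecules on the two sides? On the left stands the nitrile imine, a chain of N7, N6 and C4 with a formal negative charge on N7 and a formal positive charge on N6. Beside it stands the alkene, a chain of five carbons with a terminal double bond at each end, of which C2-C3 is the one that reacts. On the right stands one molecule, built on a ring of five atoms: C2, C4, N6, N7 and C3. It carries no formal charge.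

Which drawn bonds differ between the sides, beyond the two new ones? C4-N6 is triple on the left and double on the right. C2-C3 drops to a single bond.

What sits at the reacting atoms? N7 bears a methyl group and C4 a trifluoromethyl group. C2 bears one hydrogen and a three-carbon chain that ends in the other terminal double bond. C3 is a methylene end. In the ring, C2 is a stereocentre, drawn with one configuration.

Both levels are run on one set of geometries, from B3LYP-D3(BJ)/def2-SVP; a reaction energy is the difference between the separate, relaxed molecules of the two sides; electronic energies in the gas phase are used throughout.

This step's reaction energy is -72.4 kcal/mol at B3LYP-D3(BJ)/def2-SVP and -75.0 kcal/mol at ωB97M-V/def2-TZVP; the shift is -2.6 kcal/mol.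

Within the class, over 323 counted steps, the shift has its median at -5.1 kcal/mol; -6.4 kcal/mol to -2.9 kcal/mol holds eight of ten; among those counted, this step lies over that span.

For a further step in this class, the reaction energy at ωB97M-V/def2-TZVP is estimated as the one at B3LYP-D3(BJ)/def2-SVP less 5.1 kcal/mol, give or take 2.2 kcal/mol (how far the span above reaches from its median); the margin is on the shift between the two levels alone, not on how accurate either level is.

Worked on this step, -72.4 kcal/mol less 5.1 kcal/mol makes -77.5 kcal/mol; at ωB97M-V/def2-TZVP the calculation gives -75.0 kcal/mol, 2.5 kcal/mol away, outside the margin.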